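Look at the board, where partner A is `[CH:8]#[N+:3][O-:4]`, which bears N3, O4 and C8, and partner B is `CC(C)(C)[C:5](=[S:2])c1ncco1`, which bears S2 and C5. Start with their frontier orbitals. Partner A has the HOMO of partner A at -7.5 eV at B3LYP-D3(BJ)/def2-SVP and the LUMO of partner A at 0.3 eV at B3LYP-D3(BJ)/def2-SVP. Partner B has the HOMO of partner B at -6.0 eV at B3LYP-D3(BJ)/def2-SVP and the LUMO of partner B at -2.8 eV at B3LYP-D3(BJ)/def2-SVP. Which pairing of an occupied orbital with an empty one lies closer? The gap from the HOMO of partner A to the LUMO of partner B at B3LYP-D3(BJ)/def2-SVP, 4.7 eV, is smaller than the gap from the HOMO of partner B to the LUMO of partner A at B3LYP-D3(BJ)/def2-SVP, 6.3 eV.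

Now write the step out in full: `[CH:8]#[N+:3][O-:4].CC(C)(C)[C:5](c1ncco1)=[S:2]>>CC(C)(C)[C@:5]1(c2ncco2)[O:4][N:3]=[CH:8][S:2]1`.

As drawn, from left to right, this step is a 1,3-dipolar cycloaddition of a nitrile oxide to a thiocarbonyl group.

Read it atom by atom with me. C8 carries one hydrogen and is drawn with a triple bond to N3, and N3 carries O4. C5 carries a tert-butyl group and an oxazole ring, and it is double-bonded to S2. Two bonds form, C8-S2 and O4-C5, and a ring of five atoms closes. S2-C5 drops to a single bond, and C8-N3 is drawn as a double bond in the product. What do you need to ask? Do the new bonds close in one stage or through an intermediate? How far along is the saddle point, how high is it, and where does the step end?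

Take the first question. The path runs in one stage, and the saddle point has a single imaginary frequency of 307i cm-1. Before we measure anything, a note on terms: bond orders are Wiberg bond orders in the IAO basis and charges are IAO charges, at B3LYP-D3(BJ)/def2-SVP. The optimised saddle point has C8-S2 at 2.36 Å and O4-C5 at 2.56 Å at the transition state. Compare the finished ring, with C8-S2 at 1.76 Å at the product end of the path and O4-C5 at 1.44 Å.

How far has each new bond come? The saddle point carries a C8-S2 bond order of 0.32 at the transition state and an O4-C5 bond order of 0.16. As progress, C8-S2 has made 29% of its change in bond order, and O4-C5 has made 16% of its change in bond order. The two forming bonds have made 23% of their change in bond order on average. Along the path O4-C5 lags behind C8-S2. What does the motion across the saddle look like? C8-S2 makes up 78% of the stretching of the two forming bonds in the imaginary mode, and O4-C5 makes up 22% of the stretching of the two forming bonds in the imaginary mode.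

And the bonds already present? The same structure has a C8-N3 bond order of 2.17 at the transition state, an S2-C5 bond order of 1.54 and an N3-O4 bond order of 1.44. So where on the path are you? This is an early transition state.

Does net charge pass between the partners by this point? The calculation places a net charge of 0.00 e on partner A at the transition state and a net charge of 0.00 e on partner B at the transition state.

Now to energies: what follows is electronic energy at ωB97M-V/def2-TZVP on geometries from B3LYP-D3(BJ)/def2-SVP in the gas phase wherever nothing else is named, with each barrier counted from the complex of the two partners. What does it cost to bend each partner into shape? The electronic distortion energy of partner A at B3LYP-D3(BJ)/def2-SVP in the gas phase, 11.7 kcal/mol, is larger than that of partner B, 2.6 kcal/mol. Against that cost stands an electronic interaction energy of -13.5 kcal/mol between the two distorted partners at the transition state at B3LYP-D3(BJ)/def2-SVP in the gas phase.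

How high is the climb, then? The calculation gives a barrier in electronic energy above the complex of the two partners at ωB97M-V/def2-TZVP//B3LYP-D3(BJ)/def2-SVP in the gas phase that comes to 10.1 kcal/mol. And where does the step end? The ring closes with a -40.7 kcal/mol reaction energy in electronic energy between the minima at the two ends of the path at ωB97M-V/def2-TZVP//B3LYP-D3(BJ)/def2-SVP in the gas phase.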